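`CC/[CH:3]=[N+:4](/C)[O-:2].FC(F)(F)[CH:9]=[CH2:7]>>CC[C@@H:3]1[N:4](C)[O:2][C@@H:9](C(F)(F)F)[CH2:7]1`

`CC/[CH:3]=[N+:4](/C)[O-:2].C[CH:9]=[CH2:7]>>CC[C@@H:3]1[N:4](C)[O:2][C@@H:9](C)[CH2:7]1`

Read from left to right, both reactions drawn here are of one class: each is a 1,3-dipolar cycloaddition of a nitrone to an alkene.

What stays the same in the trifluoromethyl member and the methyl member is the nitrone and the way it is joined to the alkene. The nitrone presents a three-atom unit, O2, N4 and C3: C3 carries an ethyl group and a hydrogen and is double-bonded to N4; N4 carries a methyl group and a formal positive charge; O2 is singly bonded to N4 and carries a formal negative charge. In each member the partner is an alkene whose terminal methylene carbon, C7, is double-bonded to C9. Two bonds form: C3-C7 and O2-C9. C3-N4 drops to a single bond. C7-C9 drops to a single bond. The one group that is changed stands on C9: a trifluoromethyl group in the trifluoromethyl member, a methyl group in the methyl member. C9 is itself a reacting atom, one end of the new O2-C9 bond, and the group is attached directly to it. Each product is a neutral saturated five-membered ring of O2, N4, C3, C7 and C9. The ethyl group remains on C3, the methyl group on N4 and the changed group on C9, and C7 is a methylene link between C3 and C9.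

No structure is optimised anew for either level: the geometries are those of B3LYP-D3(BJ)/def2-SVP; the numbers compared are electronic energies in the gas phase; either member's barrier starts from the separated molecules; two barriers that lie 1.0 kcal/mol or less apart count as too close to call. The members are compared by their endo transition states, and the exo ones are left out. At B3LYP/def2-SVP one finds a barrier of 13.6 kcal/mol for the trifluoromethyl member and of 17.8 kcal/mol for the methyl member: the two lie 4.2 kcal/mol apart, and the trifluoromethyl member has the lower barrier. The trifluoromethyl member comes to a barrier of 5.7 kcal/mol at B3LYP-D3(BJ)/def2-SVP, the methyl member to one of 10.0 kcal/mol; the trifluoromethyl member's is the lower by 4.3 kcal/mol. The change from B3LYP/def2-SVP to B3LYP-D3(BJ)/def2-SVP moves the trifluoromethyl member's barrier by -7.9 kcal/mol and the methyl member's by -7.8 kcal/mol: the gap (the methyl member's barrier less the trifluoromethyl member's) goes from +4.2 kcal/mol to +4.3 kcal/mol and so moves by 0.1 kcal/mol. Across 348 counted pairs of 443 reactions in this class, a gap moves by 0.5 kcal/mol in the median where a barrier moves by 8.8 kcal/mol (sizes alone), and by 0.9 kcal/mol or less in eight pairs of ten; where the gap is called at B3LYP/def2-SVP, in 245 pairs, the order holds at B3LYP-D3(BJ)/def2-SVP in 228, turns in none and is too close to call in 17; this pair is one of those counted. Should a further pair of this class come up, the gap at B3LYP-D3(BJ)/def2-SVP is usually found within 0.9 kcal/mol of the gap at B3LYP/def2-SVP; the barriers themselves move at least twice as far: 8.8 kcal/mol in the median against 0.5 kcal/mol; how true either level is lies outside these numbers. The gap of this pair moves by 0.1 kcal/mol, which lies within the 0.9 kcal/mol that covers eight cases of ten; and the order stands: the lower barrier is the trifluoromethyl member's at B3LYP/def2-SVP and at B3LYP-D3(BJ)/def2-SVP.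

How often such an estimate holds was counted on some computed cases of the class; for further cases it may hold less often.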